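How much does the barrier of this step depend on the level at which I compute it?

Let us start from the drawing: `c1coc([C@@H:9]2[N:8]=[CH:2][CH2:6]2)c1>>c1coc(/[CH:9]=[N:8]\[CH:2]=[CH2:6])c1`. The reactant `[CH:2]1=[N:8][C@@H:9](c2ccco2)[CH2:6]1` has a four-membered ring of one nitrogen and three carbons. C9 carries a furan ring and one hydrogen, and it is bonded to N8 and C6. N8 is doubly bonded to C2, and C6 is a methylene group between C2 and C9. Reading across to the right side, C6-C9 breaks, C2-N8 drops to a single bond, C6-C2 rises to a double bond, and N8-C9 rises to a double bond. The furan ring stays on C9.

As drawn, from left to right, this step is a four-electron ring opening of a 1-azetine.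

The saddle point and the minima on both sides were optimised at B3LYP-D3(BJ)/def2-SVP, and every other level here is a single point on those geometries. Your question therefore splits into three. How high is the barrier at the level of the geometry? What do the other levels give for this saddle point? And by how much does each differ from the geometry's own level?

For the numbers, energies are given in electronic energy at B3LYP-D3(BJ)/def2-SVP in the gas phase, unless something else is named, and a barrier is counted from the reactant at its lowest located minimum. The step has a 33.8 kcal/mol barrier in electronic energy above the reactant at its lowest located minimum at B3LYP-D3(BJ)/def2-SVP in the gas phase.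

Now the other levels, one after another. We begin with a 35.0 kcal/mol barrier in electronic energy above the reactant at its lowest located minimum at B3LYP/6-31G(d)//B3LYP-D3(BJ)/def2-SVP in the gas phase. Beside it stands a 32.5 kcal/mol barrier in electronic energy above the reactant at its lowest located minimum at B3LYP-D3(BJ)/def2-TZVP//B3LYP-D3(BJ)/def2-SVP in the gas phase. Then comes a 36.6 kcal/mol barrier in electronic energy above the reactant at its lowest located minimum at PBE0-D3(BJ)/def2-TZVP//B3LYP-D3(BJ)/def2-SVP in the gas phase. Next comes a 38.6 kcal/mol barrier in electronic energy above the reactant at its lowest located minimum at M06-2X/def2-TZVP//B3LYP-D3(BJ)/def2-SVP in the gas phase. The remaining level gives a 40.6 kcal/mol barrier in electronic energy above the reactant at its lowest located minimum at ωB97X-D/def2-SVP//B3LYP-D3(BJ)/def2-SVP in the gas phase.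

The product side is next: what separates `C1=N[C@@H](c2ccco2)C1` and `C=C/N=C\c1ccco1` in energy? The step comes with a -12.5 kcal/mol reaction energy in electronic energy between the separate, relaxed molecules of the two sides at B3LYP-D3(BJ)/def2-SVP in the gas phase. Alongside it stand a -11.7 kcal/mol reaction energy in electronic energy between the separate, relaxed molecules of the two sides at B3LYP/6-31G(d)//B3LYP-D3(BJ)/def2-SVP in the gas phase and a -13.4 kcal/mol reaction energy in electronic energy between the separate, relaxed molecules of the two sides at B3LYP-D3(BJ)/def2-TZVP//B3LYP-D3(BJ)/def2-SVP in the gas phase. Then there are a -6.9 kcal/mol reaction energy in electronic energy between the separate, relaxed molecules of the two sides at PBE0-D3(BJ)/def2-TZVP//B3LYP-D3(BJ)/def2-SVP in the gas phase and a -7.1 kcal/mol reaction energy in electronic energy between the separate, relaxed molecules of the two sides at M06-2X/def2-TZVP//B3LYP-D3(BJ)/def2-SVP in the gas phase. The set ends with a -4.6 kcal/mol reaction energy in electronic energy between the separate, relaxed molecules of the two sides at ωB97X-D/def2-SVP//B3LYP-D3(BJ)/def2-SVP in the gas phase.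

That leaves the differences for the barrier, each counted against the geometry's own level and taken in the same order. Going from B3LYP-D3(BJ)/def2-SVP to B3LYP/6-31G(d)//B3LYP-D3(BJ)/def2-SVP, in electronic energy in the gas phase, raises the barrier, counted from the reactant at its lowest located minimum, by 1.1 kcal/mol. Next, going from B3LYP-D3(BJ)/def2-SVP to B3LYP-D3(BJ)/def2-TZVP//B3LYP-D3(BJ)/def2-SVP, in electronic energy in the gas phase, lowers the barrier, counted from the reactant at its lowest located minimum, by 1.3 kcal/mol. Then, going from B3LYP-D3(BJ)/def2-SVP to PBE0-D3(BJ)/def2-TZVP//B3LYP-D3(BJ)/def2-SVP, in electronic energy in the gas phase, raises the barrier, counted from the reactant at its lowest located minimum, by 2.7 kcal/mol. After that, going from B3LYP-D3(BJ)/def2-SVP to M06-2X/def2-TZVP//B3LYP-D3(BJ)/def2-SVP, in electronic energy in the gas phase, raises the barrier, counted from the reactant at its lowest located minimum, by 4.8 kcal/mol. Finally, going from B3LYP-D3(BJ)/def2-SVP to ωB97X-D/def2-SVP//B3LYP-D3(BJ)/def2-SVP, in electronic energy in the gas phase, raises the barrier, counted from the reactant at its lowest located minimum, by 6.8 kcal/mol.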